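What can be read off the drawing alone? Partner A is `[H]/[N:1]=[NH+:8]/[C-:6](C)C`, which bears N1, C6 and N8, and partner B is `[CH2:5]=[C:7](C)C`, which bears C5 and C7. C6 carries two methyl groups and a formal negative charge. N8 next to it carries a hydrogen and the formal positive charge, and N1 at the other end carries one hydrogen. In partner B, C5 is a plain methylene end, while C7 bears two methyl groups. The product `C[C:7]1(C)[CH2:5][C:6](C)(C)[NH:8][NH:1]1` is a five-membered ring with two adjacent nitrogen atoms. To reach it, C6-C5 forms and C7-N1 forms, and the double bonds C7-C5 and N1-N8 drop to single bonds.

What would one say without any number? The forecaster mistook C6 for the nucleophilic end of partner A, which in an azomethine imine is the end nitrogen, here N1, and reasoned that C6 should reach for C5. It thought that C5 carries the larger share of the empty orbital of partner B, which is probably mistaken, as the methyl groups tend to put that share on C7. The bond from C7 to N1 was expected to trail, since the forecaster pictured N1 having to pass the two methyl groups on a carbon that becomes quaternary. The forecaster therefore expected an uneven saddle point, with the carbon-carbon contact the tighter of the two. For the height of the climb, the forecaster judged partner A a reactive species, and it reasoned that four converging methyl groups and the lost conjugation should push the other way.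

How long are the two contacts where the energy peaks? The optimised structure has lengths of 2.31 Å for C6-C5 and 2.27 Å for C7-N1 at the transition state. On the carbon-carbon distance, the forecast of 2.20 Å for C6-C5 came out 0.11 Å too short, which counts as a hit. The forecast of 2.45 Å for C7-N1 came out 0.18 Å too long.

Lengths of unlike bonds are hard to set side by side, and a second measure is needed; here bond orders are Wiberg bond orders in the IAO basis and charges are IAO charges, at B3LYP-D3(BJ)/def2-SVP. By that measure C6-C5 has made 32% of its change in bond order at the transition state, and C7-N1 has made 31% of its change in bond order. As to which bond is further on, the blind forecast that C6-C5 would be further along than C7-N1 at the transition state does not hold: C6-C5 and C7-N1 are about equally far along at the transition state. Where between the two ends does this point lie? The saddle point is early.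

Which partner hands over electrons? Partner A has given up 0.09 e of charge at the transition state.

What remains is the height, and that needs a convention: energies are given in electronic energy at ωB97M-V/def2-TZVP//B3LYP-D3(BJ)/def2-SVP in the gas phase, unless something else is named, and a barrier is counted from the complex of the two partners. The calculation finds a barrier in electronic energy above the complex of the two partners at ωB97M-V/def2-TZVP//B3LYP-D3(BJ)/def2-SVP in the gas phase that comes to 16.3 kcal/mol. The blind forecast of 15.0 kcal/mol for the barrier in electronic energy above the complex of the two partners at ωB97M-V/def2-TZVP//B3LYP-D3(BJ)/def2-SVP in the gas phase came out 1.3 kcal/mol too low, which counts as a hit.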